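`[H]/N=[CH:1]\[CH2:3][C:6](=O)[O:5]C`

The bonds to be made and broken, C1-O5, C3-C1 and C6-O5, sit in the labelled reaction `[H]/N=[CH:1]\[CH2:3][C:6](=O)[O:5]C>>O=[C:6]=[CH2:3].[H]/N=[CH:1]\[O:5]C`. A carbon-oxygen bond forms, a carbon-carbon bond breaks, a carbon-oxygen bond breaks and a carbon-carbon single bond becomes a double bond: this pattern the step shares with the other members of its class, steps that start from one molecule, all from two public data sets, all recomputed alike. The sorting looks at the changing bonds and at which of them share an atom, at nothing beyond in the molecule; the members hold up to 10 non-hydrogen atoms. The reactant is a methyl ester with a three-carbon acyl chain: C6 is the ester carbon, double-bonded to its carbonyl oxygen and single-bonded to O5, and O5 bears the methyl group. C3 is a methylene group between C6 and C1. C1 is an imine carbon: it bears one hydrogen and a double bond to a nitrogen that carries an N-H bond. O5 leaves C6 and becomes attached to C1: C6-O5 breaks and C1-O5 forms. C3-C1 breaks in the same step, which parts the methylene carbon from the imine carbon. C3-C6 rises to a double bond. At the saddle point C1, C3, C6 and O5 form a ring of four atoms. The products are ketene `[CH2:3]=[C:6]=O`, whose C3 is now a terminal methylene carbon and whose C6 bears the carbonyl oxygen beside C3, and methyl formimidate `[H]/N=[CH:1]\[O:5]C`, whose C1 bears the methoxy oxygen O5 in the place of C3. Electronic energies in the gas phase, barriers from the minimum at the reactant end of the path; both levels on geometries from B3LYP-D3(BJ)/def2-SVP. This step's barrier reads 77.8 kcal/mol at B3LYP/def2-SVP and 76.7 kcal/mol at B3LYP-D3(BJ)/def2-SVP, a move by -1.1 kcal/mol. Eight of ten of the 343 steps of its class computed alike show a move between -0.8 kcal/mol and +0.4 kcal/mol, with a median of -0.1 kcal/mol: this step lies under the lower end of that span. The class's median move is small, -0.1 kcal/mol, so it is the allowance that counts; the barrier at B3LYP-D3(BJ)/def2-SVP of a next step computed alike is estimated by its barrier at B3LYP/def2-SVP with the class's median added, give or take 0.7 kcal/mol: of the steps counted, eight of ten or more bear that out. Taken as it is, this step's barrier at B3LYP/def2-SVP misses the one at B3LYP-D3(BJ)/def2-SVP by 1.1 kcal/mol; with the median added it reads 77.7 kcal/mol and misses by 1.0 kcal/mol: outside the allowance. This step is one of the 343 steps counted.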